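Let me look at the step as drawn: `C1C[C@H](c2c1ccc(O)c2)NC[C:5]#[CH:9].[N-:8]=[N+:1]=[N:6]C1CCCCC1>>C1Cc2ccc(O)cc2[C@@H]1NC[c:5]1[cH:9][n:6]([n:1][n:8]1)C1CCCCC1`.

The forecaster thought that this alkyne would be unactivated. It reasoned that the aminomethyl group would be only a weak inductive withdrawer. It reasoned that the cyclohexyl group on the azide would be a plain alkyl donor. The forecaster concluded that neither partner would gain much from frontier orbital matching. I keep that and go on.

What would the barrier be made of? The forecaster expected the cost of bending the azide and the alkyne into the transition state to dominate it. The forecaster also reasoned that dispersion between the two partners should lower the barrier somewhat, and that the large substituents would add a little attraction. That is its whole case for the height. I note it and turn to the atoms.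

I read the labels. C9 is the terminal alkyne carbon and bears a hydrogen. C5 is the internal alkyne carbon and bears the methylene group on the amine nitrogen. N6 is the azide nitrogen bonded to the cyclohexyl ring. N8 is the terminal azide nitrogen. In the product, C9-N6 and C5-N8 are new bonds.

The forecaster expected these two forming bonds to differ a little at the saddle point. It reasoned that C9 would be open and that N6 would be the more electron-rich end of the dipole. The forecaster argued that bonding there could advance further despite the cyclohexyl group, because the partner carbon would bear only hydrogen. The forecaster thought that the substituent on C5 would slow the approach of N8 slightly. The forecaster expected C9-N6 to be the shorter of the two, and it expected C5-N8 to be the longer.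

Now the calculation. As drawn, the step is a cycloaddition of an azide to a terminal alkyne that gives the 1,4-triazole. The origin of energies and structures is OrbMol v2 (a neural network potential). The potential imitates ωB97M-V with def2-TZVPD. A small network taught on related steps at the potential's target DFT level corrected both geometries and energies. Barriers are counted from the separated molecules, in gas-phase electronic energy.

I take the energies now. For the whole step I note a -76.9 kcal/mol reaction energy, between the separated, relaxed molecules of both sides. How high is the step? The calculation finds a barrier that comes to 20.2 kcal/mol. The blind guess of 20.0 kcal/mol for the barrier ended up 0.2 kcal/mol too low. A single initial conformer lies behind the barrier.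

I move to the bonds. Bond orders (Wiberg) and charges stem from GFN2-xTB. The forming bonds show C9-N6 with a bond order of 0.25 in the transition state and C5-N8 with a bond order of 0.27. The alkyne gives C9-C5 with a bond order of 2.59. The azide gives N6-N1 with a bond order of 1.47 and N1-N8 with a bond order of 2.07.

I want the finished bonds as a yardstick. The product has a C9-N6 distance of 1.35 Å in the path's last minimum and C5-N8 at 1.36 Å at the product end.

Last come the lengths at the transition state. The computed structure shows C9-N6 at 2.14 Å at the transition state. The guess of 2.10 Å for C9-N6 ended up 0.04 Å too short. Then I read C5-N8 at 2.15 Å at the saddle. The forecast of 2.22 Å for C5-N8 ended up 0.07 Å too long.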